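The bonds that have to change can be read from `COC(=O)[C:9]1=[C:8](C(C)(C)C)[CH2:6][N:4]=[N:2][CH2:1]1>>COC(=O)[C:9]([C:8](C(C)(C)C)=[CH2:6])=[CH2:1].[N:4]#[N:2]`: C6-N4 and C1-N2 break, and no new pair of atoms is joined. The ring of the reactant has six atoms: C1, N2, N4, C6, C8 and C9. C8 carries the tert-butyl group, C9 carries the methyl ester group, and the two nitrogen atoms stand between the methylene carbons C1 and C6. Once both carbon-nitrogen bonds are gone, the nitrogen pair leaves as the separate molecule `[N:4]#[N:2]`, and the carbon chain remains as `[CH2:1]=[C:9]([C:8](=[CH2:6])C(C)(C)C)C(=O)OC`. In the drawing, C6-C8 rises to a double bond, C9-C1 rises to a double bond, and C8-C9 drops to a single bond. N2-N4, double in the ring, ends as a triple bond. As drawn, from left to right, this step is a retro-Diels-Alder loss of dinitrogen from a 3,6-dihydropyridazine to a diene.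

The saddle point and the minima on both sides were optimised at B3LYP-D3(BJ)/def2-SVP; the other levels are single points on those geometries. How high is the barrier to this loss of dinitrogen, and what number does each further level give for this saddle point? How far apart do those numbers lie, and what does the dispersion term contribute? Energies are given in electronic energy at B3LYP-D3(BJ)/def2-SVP in the gas phase, unless something else is named, and a barrier is counted from the reactant at its lowest located minimum. The calculation finds a 14.0 kcal/mol barrier in electronic energy above the reactant at its lowest located minimum at B3LYP-D3(BJ)/def2-SVP in the gas phase. The first of the single points brings a 14.8 kcal/mol barrier in electronic energy above the reactant at its lowest located minimum at B3LYP/def2-SVP//B3LYP-D3(BJ)/def2-SVP in the gas phase. From the second single point comes an 18.5 kcal/mol barrier in electronic energy above the reactant at its lowest located minimum at PBE0-D3(BJ)/def2-SVP//B3LYP-D3(BJ)/def2-SVP in the gas phase.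

Now the reaction energies, in the same order of levels. For the whole step, from the ring to the two separate molecules, the optimised structures yield a reaction energy in electronic energy between the separate, relaxed molecules of the two sides at B3LYP-D3(BJ)/def2-SVP in the gas phase that comes to -29.2 kcal/mol. The first single point brings a reaction energy in electronic energy between the separate, relaxed molecules of the two sides at B3LYP/def2-SVP//B3LYP-D3(BJ)/def2-SVP in the gas phase that comes to -32.7 kcal/mol. The second single point brings a reaction energy in electronic energy between the separate, relaxed molecules of the two sides at PBE0-D3(BJ)/def2-SVP//B3LYP-D3(BJ)/def2-SVP in the gas phase that comes to -20.9 kcal/mol.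

What remains are the shifts in the barrier, taken in that order again. The dispersion term comes up at the geometry's own level: at B3LYP-D3(BJ)/def2-SVP, in electronic energy, the D3(BJ) dispersion term moves the barrier, counted from the reactant at its lowest located minimum, by 0.9 kcal/mol, which counts as about the same. For the second single point, set against B3LYP-D3(BJ)/def2-SVP, PBE0-D3(BJ)/def2-SVP//B3LYP-D3(BJ)/def2-SVP raises the barrier, counted from the reactant at its lowest located minimum, by 4.5 kcal/mol, both in electronic energy in the gas phase. Outside that comparison, ωB97M-V/def2-TZVP, which benchmarks usually find more accurate, gives this step a reaction energy of -36.5 kcal/mol on the same geometries.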